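What actually happens in this step, `CC[CH:6]=[N+:5]=[N-:2].C/[N:7]=[CH:8]/CCC#N>>CC[C@H:6]1[N:5]=[N:2][N:7](C)[C@@H:8]1CCC#N`, and how high is its barrier?

Two new bonds have to form: C6-C8 and N2-N7. C6-N5 drops to a single bond, and so does C8-N7. As drawn, from left to right, this step is a 1,3-dipolar cycloaddition of a diazo compound to an imine. Partner A is `CC[CH:6]=[N+:5]=[N-:2]`, which bears N2, N5 and C6, and partner B is `C/[N:7]=[CH:8]/CCC#N`, which bears N7 and C8.

Now look at what sits on the reacting atoms. C6 carries an ethyl group and one hydrogen, C8 carries a chain that ends in the cyano group, and N7 carries a methyl group. The product ring has five atoms: C6, N5, N2, N7 and C8.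

That leaves several open questions. Does the path pass through an intermediate? What does the saddle point look like? Which partner gives electrons, and what does it cost to bend each one into shape?

Take the path itself: along the path the bonds change in one stage. The optimised saddle point has lengths of 2.09 Å for C6-C8 and 2.24 Å for N2-N7 at the transition state. For comparison, the product has C6-C8 measuring 1.55 Å at the product end of the path and N2-N7 measuring 1.37 Å.

To judge progress, we need a convention: charges are IAO charges and bond orders are Wiberg bond orders in the IAO basis, at B3LYP-D3(BJ)/def2-SVP. How far has each new bond come? C6-C8 has made 45% of its change in bond order at the transition state, and N2-N7 has made 26% of its change in bond order. Which of the two has come further? At the transition state, N2-N7 is less advanced than C6-C8. And where does the saddle point lie on the path? The transition state is early, and on average the two forming bonds stand at 35% of their change in bond order at the transition state.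

Turn to the electrons. Partner A has given up 0.17 e of charge at the transition state, and partner B has taken up 0.17 e of charge at the transition state. The orbitals give a matching comparison: the gap from the HOMO of partner A to the LUMO of partner B at B3LYP-D3(BJ)/def2-SVP, 5.2 eV, is smaller than the gap from the HOMO of partner B to the LUMO of partner A at B3LYP-D3(BJ)/def2-SVP, 5.9 eV.

Energies come next, and energies are given in electronic energy at ωB97M-V/def2-TZVP//B3LYP-D3(BJ)/def2-SVP in the gas phase and a barrier is counted from the separated molecules, unless something else is named. What does the bending cost? The electronic distortion energy of partner B at B3LYP-D3(BJ)/def2-SVP in the gas phase, 12.0 kcal/mol, is smaller than that of partner A, 20.4 kcal/mol. The two bent partners then meet with an electronic interaction energy of -18.8 kcal/mol between the two distorted partners at the transition state at B3LYP-D3(BJ)/def2-SVP in the gas phase.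

How high is the climb? The calculation gives a 16.1 kcal/mol barrier in electronic energy above the separated molecules at ωB97M-V/def2-TZVP//B3LYP-D3(BJ)/def2-SVP in the gas phase. And where does the step end? It ends at a reaction energy of -30.8 kcal/mol in electronic energy between the separate, relaxed molecules of the two sides at ωB97M-V/def2-TZVP//B3LYP-D3(BJ)/def2-SVP in the gas phase.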